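`Br[C:3]#[N+:7][O-:9].COC(=O)[C:4](NC(C)=O)=[CH2:8]`

C3-C4 and O9-C8 are the two bonds that have to be made in `Br[C:3]#[N+:7][O-:9].COC(=O)[C:4](NC(C)=O)=[CH2:8]>>COC(=O)[C@:4]1(NC(C)=O)[C:3](Br)=[N:7][O:9][CH2:8]1`. What gives way is multiple bonding: C4-C8 drops to a single bond and C3-N7 drops to a double bond, both still joining the same atoms. The step drawn here, read from left to right, is a 1,3-dipolar cycloaddition of a nitrile oxide to an alkene. Partner A is `[O-:9][N+:7]#[C:3]Br`, which bears C3, N7 and O9, and partner B is `[CH2:8]=[C:4](NC(C)=O)C(=O)OC`, which bears C4 and C8.

In partner A, C3 carries bromine, N7 bears a formal positive charge and O9 a formal negative one. In partner B, C4 carries the ester group and an acetylated nitrogen, and C8 is a bare methylene end. With both new bonds in place, C3, N7, O9, C8 and C4 close a ring of five atoms.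

How far apart are C3 and C4, and O9 and C8, at the saddle point? The optimised structure has lengths of 2.29 Å for C3-C4 and 2.18 Å for O9-C8 at the transition state. For scale, the ring has C3-C4 measuring 1.53 Å at the product end of the path and O9-C8 measuring 1.44 Å.

Bond orders are Wiberg bond orders in the IAO basis and charges are IAO charges, at B3LYP-D3(BJ)/def2-SVP. How far have the two new bonds got at the saddle point, and how much of the old bonding in partner A remains? The new bonds stand at a C3-C4 bond order of 0.24 at the transition state and an O9-C8 bond order of 0.29. Partner A keeps a C3-N7 bond order of 2.05 and an O9-N7 bond order of 1.40. As a share of the whole change, C3-C4 has made 25% of its change in bond order, and O9-C8 has made 31% of its change in bond order. The calculation also reports a synchronicity of 0.90 at the transition state. The saddle point is early, and the path runs in one stage.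

Which partner hands over electrons on the way there? At this point, partner A has taken up 0.04 e of charge at the transition state, and partner B has given up 0.04 e of charge at the transition state.

Now for the energy of the step. What follows is free energy (harmonic, 1 M) at ωB97M-V/def2-TZVP on geometries from B3LYP-D3(BJ)/def2-SVP in the gas phase wherever nothing else is named, with each barrier counted from the separated molecules. How high is the pass between the two sides? The calculation puts it at a barrier of 24.2 kcal/mol in free energy (harmonic, 1 M) above the separated molecules at ωB97M-V/def2-TZVP//B3LYP-D3(BJ)/def2-SVP in the gas phase.

What does it cost to bend each partner into shape for that pass? The electronic distortion energy of partner A at B3LYP-D3(BJ)/def2-SVP in the gas phase, 18.6 kcal/mol, is larger than that of partner B, 4.9 kcal/mol. The 18.6 kcal/mol of electronic energy to distort partner A, the 4.9 kcal/mol of electronic energy to distort partner B and the electronic interaction energy of -15.9 kcal/mol between them add up to the barrier of 7.6 kcal/mol in electronic energy above the separated molecules at B3LYP-D3(BJ)/def2-SVP in the gas phase.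

And where does the step end, once the ring is closed? It ends with a -34.6 kcal/mol reaction energy in free energy (harmonic, 1 M) between the separate, relaxed molecules of the two sides at ωB97M-V/def2-TZVP//B3LYP-D3(BJ)/def2-SVP in the gas phase.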